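`[CH:3]#[N+:7][S-:1].C[C:2](C)=[CH:5]c1cccnc1>>C[C:2]1(C)[CH:3]=[N:7][S:1][C@@H:5]1c1cccnc1`

`[CH:3]#[N+:7][S-:1].C[C:2](C)=[CH:5]CC#N>>C[C:2]1(C)[CH:3]=[N:7][S:1][C@@H:5]1CC#N`

The pair shown is made of two reactions of a single class: from left to right as drawn, a 1,3-dipolar cycloaddition of a nitrile sulfide to an alkene each time.

The single change between the two structures is the group on C5: a pyridine ring bonded through its ring carbon in the 3-pyridyl member, and a methylene carbon carrying a cyano group in the cyanomethyl member. Each left-hand side holds two molecules. One is the same nitrile sulfide in both reactions, with a positive charge on N7 and a negative charge on S1. The other is an alkene with its double bond between C2 and C5. Each right-hand side holds one uncharged molecule, built around a five-membered ring. The atoms of that ring are C2, C3, N7, S1 and C5. In both reactions, C3-C2 and S1-C5 are new bonds. C3-N7 is drawn triple on the left and double on the right, and C2-C5 drops to a single bond. On the left, the changed group stands on C5 as a substituent of the alkene. On the right, it stands on that same atom, now a ring carbon bonded to S1 and C2. Each side therefore has the group directly on an atom whose bonds change.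

Right-hand side less left-hand side, taken between the separate, relaxed molecules of the two sides: that is either member's reaction energy; a difference of 1.0 kcal/mol or less is too close to call; above that, the lower reaction energy is the more negative or less positive one; the reaction energies compared are electronic ones, from the single level B3LYP-D3(BJ)/def2-SVP; the four numbers rest on the structures optimised in the gas phase. The reaction energies in the gas phase are -43.4 kcal/mol (the 3-pyridyl member) and -44.7 kcal/mol (the cyanomethyl member), so that the cyanomethyl member lies 1.3 kcal/mol lower. For the reaction energy in a conductor-like polarizable continuum model of acetonitrile the calculation returns -41.0 kcal/mol for the 3-pyridyl member and -41.9 kcal/mol for the cyanomethyl member: a difference of 0.9 kcal/mol, too close to call. On paper, the cyanomethyl member's reaction forwards and the 3-pyridyl member's backwards add up to an exchange, whose energy is the cyanomethyl member's reaction energy less the 3-pyridyl member's. Putting the conductor-like model of acetonitrile in place of the gas phase shifts the 3-pyridyl member's reaction energy by +2.4 kcal/mol and the cyanomethyl member's by +2.8 kcal/mol; with its sign, the difference is -1.3 kcal/mol before and -0.9 kcal/mol after the change, 0.4 kcal/mol apart. Within the class (1,131 counted pairs from 621 reactions), signs aside, the median is 2.7 kcal/mol for a reaction energy's shift and 0.8 kcal/mol for a difference's change, and 1.6 kcal/mol bounds the change in eight pairs out of ten; of 879 pairs with a lower member in the gas phase, that member is still the lower in the conductor-like model of acetonitrile in 811, the other one in 2, and the call is too close in 66; that count includes this pair. Given a further pair from this class, take the difference in the conductor-like model of acetonitrile to be its value in the gas phase: within 1.6 kcal/mol of that value eight times out of ten; of the 879 ranked pairs the ranking survives in 811; single reaction energies are shifted at least twice as much, 2.7 kcal/mol against 0.8 kcal/mol in the median; what is measured is the change of medium, not the error of the continuum model. This pair: a change of 0.4 kcal/mol in the difference, within the 1.6 kcal/mol that covers eight pairs in ten; and a ranking is possible in the gas phase (the cyanomethyl member lower) but not in the conductor-like model of acetonitrile.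

How often such an estimate holds was counted on some computed cases of the class; for further cases it may hold less often.

On the same geometries the more reliable ωB97M-V/def2-TZVP gives gas-phase reaction energies of -51.4 kcal/mol for the 3-pyridyl member and -52.1 kcal/mol for the cyanomethyl member.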